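What exactly changes between the two sides of this step, and at which atoms?

Start with the drawing and with what sits at the reacting atoms: `C[C:6](F)=[CH2:1].Fc1c(F)c(F)c([C:8](=[O:3])[O:9][OH:7])c(F)c1F>>C[C@:6]1(F)[CH2:1][O:7]1.Fc1c(F)c(F)c([C:8]([OH:3])=[O:9])c(F)c1F`.

The step drawn here, read from left to right, is an epoxidation of an alkene by a peracid (the Prilezhaev reaction).

In the alkene, C6 bears a fluorine atom and a methyl group, and its partner C1 is a methylene end. In the peracid, the carbon C8 stands on a benzene ring whose five remaining positions all carry fluorine. C8 has a double bond to O3 and a single bond to O9, and O9 continues through a peroxide link to O7, which bears H7.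

The product side also holds two molecules: the epoxide `C[C@:6]1(F)[CH2:1][O:7]1` and pentafluorobenzoic acid `[O:9]=[C:8]([OH:3])c1c(F)c(F)c(F)c(F)c1F`. O7 is the oxygen of the epoxide. C1-O7 forms and C6-O7 forms. The carbon-carbon double bond of the alkene drops to a single bond, inside a three-membered ring. O7-O9 breaks, and the O7-H7 bond is lost as well. H7 finds its new bond at the other oxygen: H7-O3 forms, and C8-O3 drops to a single bond. O9-C8 rises to a double bond, which makes O9 the carbonyl oxygen of the acid and O3 its hydroxyl oxygen. Three bonds form and two break.

In this class two molecules become two others; the geometries, the harmonic frequencies and the energies all come from one level, B3LYP-D3(BJ)/def2-SVP in the gas phase; a reaction energy here is the product side's energy less the reactant side's, taken between the separate, relaxed molecules of the two sides. The electronic reaction energy of this step, -53.1 kcal/mol, becomes -51.6 kcal/mol with zero-point energy: the correction amounts to +1.5 kcal/mol. The correction is a change in zero-point energy, the energy that every vibration keeps even at absolute zero: the product side's less the reactant side's. Leaving the class aside and counting all 2,071 computed steps in which two molecules become two others, none larger than 23 non-hydrogen atoms, around a median of +1.2 kcal/mol, four in five of the corrections lie from -0.2 kcal/mol to +1.8 kcal/mol; without a class to go by, the estimate is the electronic reaction energy plus 1.2 kcal/mol, give or take 1.4 kcal/mol. A step run backwards has the opposite correction, though, so that estimate holds only for steps like those counted. Within the class, over 503 counted steps, the correction has its median at +1.4 kcal/mol; +1.0 kcal/mol to +1.7 kcal/mol holds four of five; this step lies inside that range. With the class known, add 1.4 kcal/mol to a further step's electronic reaction energy to get the one with zero-point energy, with a margin of 0.4 kcal/mol, as far as that range reaches from the median; neither margin says how accurate a reaction energy is at this level: each measures the spread of the correction. On this step the coarser rule gives -51.9 kcal/mol against -51.6 kcal/mol computed: 0.3 kcal/mol apart, inside the coarser rule's margin of 1.4 kcal/mol. With the class known, -53.1 kcal/mol plus 1.4 kcal/mol comes to -51.7 kcal/mol, which leaves 0.1 kcal/mol to the computed -51.6 kcal/mol, inside the class's margin of 0.4 kcal/mol; of the two the class's rule lands nearer.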